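I start with the drawing: `COC(=O)[CH-:7][S@@+:1](C)[CH2:5][C:3](OC)=[CH2:6]>>COC(=O)[C@@H:7]([CH2:6][C:3](OC)=[CH2:5])[S:1]C`. C7 carries the formal negative charge and a methyl ester group, and it is bonded to S1. S1 carries the formal positive charge, a methyl group and the methylene C5. C5 is joined to C3. C3 carries a methoxy group and is double-bonded to the methylene end C6. On the right, C7 is bonded to C6, and S1 is neutral, with its methyl group and its bond to C7 still in place. I commit to the changes as drawn. C6-C7 forms and C5-S1 breaks. C3-C5 rises to a double bond, and C6-C3 drops to a single bond.

As drawn, from left to right, this step is a [2,3]-sigmatropic rearrangement of an allylic sulfonium or ammonium ylide.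

Now the structures behind the energies. The saddle point and the minima on both sides were optimised at B3LYP-D3(BJ)/def2-SVP in the gas phase. Every other level here is a single point on those structures. I have three questions. How high is the barrier at the level of the optimisation? What is the reaction energy? How far do these numbers differ at the other levels?

Barriers are counted from the reactant at its lowest located minimum; unless something else is named they are given in electronic energy, in the gas phase, at B3LYP-D3(BJ)/def2-SVP. For this step the calculation gives a barrier in electronic energy above the reactant at its lowest located minimum at B3LYP-D3(BJ)/def2-SVP in the gas phase that comes to 9.8 kcal/mol. Between the two ends it puts a reaction energy of -38.5 kcal/mol in electronic energy between the separate, relaxed molecules of the two sides at B3LYP-D3(BJ)/def2-SVP in the gas phase.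

Now I change levels. I keep the basis set and take the next functional, ωB97X-D/def2-SVP. Where does the barrier stand now? The same saddle point carries a barrier in electronic energy above the reactant at its lowest located minimum at ωB97X-D/def2-SVP//B3LYP-D3(BJ)/def2-SVP in the gas phase that comes to 16.4 kcal/mol. The two ends are then separated by a reaction energy of -41.4 kcal/mol in electronic energy between the separate, relaxed molecules of the two sides at ωB97X-D/def2-SVP//B3LYP-D3(BJ)/def2-SVP in the gas phase. Set against B3LYP-D3(BJ)/def2-SVP, ωB97X-D/def2-SVP//B3LYP-D3(BJ)/def2-SVP raises the barrier, counted from the reactant at its lowest located minimum, by 6.6 kcal/mol, both in electronic energy in the gas phase.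

Next I change functional and basis set in one move and take ωB97M-V/def2-TZVP. What does the barrier come to here? This step now has a barrier in electronic energy above the reactant at its lowest located minimum at ωB97M-V/def2-TZVP//B3LYP-D3(BJ)/def2-SVP in the gas phase that comes to 19.4 kcal/mol. For the two ends I write down a reaction energy of -35.6 kcal/mol in electronic energy between the separate, relaxed molecules of the two sides at ωB97M-V/def2-TZVP//B3LYP-D3(BJ)/def2-SVP in the gas phase. Set against B3LYP-D3(BJ)/def2-SVP, ωB97M-V/def2-TZVP//B3LYP-D3(BJ)/def2-SVP raises the barrier, counted from the reactant at its lowest located minimum, by 9.6 kcal/mol, both in electronic energy in the gas phase.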